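The groups on and beside the reacting atoms can be read straight off the step as drawn: `COc1ccccc1[C:7]1=[CH:6][CH:2]=[CH:4][C@:1]1(C)[CH:8]=O>>COc1ccccc1[C:7]1=[C:1](C)[C@@H:4]([CH:8]=O)[CH:2]=[CH:6]1`. The step drawn here, read from left to right, is a [1,5]-sigmatropic shift of an acyl group around a cyclopentadiene ring. The reactant is a cyclopentadiene, and going round its five-membered ring the carbons are C1, C4, C2, C6 and C7. C1 is the one saturated ring carbon and a stereocentre. It carries no hydrogen; it bears a methyl group and a formyl group, whose carbon is C8. On one side of C1 stands C4, a ring carbon with one hydrogen and a double bond to C2. On the other side stands C7, which has a double bond to C6 and bears an aryl group: a benzene ring with a methoxy group on the carbon next to the point of attachment. C2 and C6 each carry one hydrogen and are joined by a single bond. In this step the C8-C1 bond breaks and the C8-C4 bond forms, so the formyl group passes from C1 to its ring neighbour C4, and C8 keeps its oxygen and its hydrogen. C1-C7 rises to a double bond and C2-C6 rises to a double bond, while C4-C2 drops to a single bond and C6-C7 drops to a single bond. The product is again a cyclopentadiene: C1 now bears the methyl group as a ring alkene carbon, and C4 is the new saturated ring carbon and stereocentre, bearing the formyl group and a hydrogen. On geometries from B3LYP-D3(BJ)/def2-SVP throughout: electronic energies in the gas phase, with barriers from the reactant at its lowest located minimum. Between B3LYP-D3(BJ)/def2-SVP and ωB97M-V/def2-TZVP this step's barrier moves by -0.3 kcal/mol: from 15.4 kcal/mol to 15.1 kcal/mol. In its class, 60 steps computed alike, the same change comes to +2.2 kcal/mol in the median and to between 0.0 kcal/mol and +3.2 kcal/mol in eight of ten: this step lies under the lower end of that span. In eight of ten or more of these steps the class's median, added to the barrier at B3LYP-D3(BJ)/def2-SVP, gave the barrier at ωB97M-V/def2-TZVP to within 2.2 kcal/mol: on a next step of the class computed alike allow for that much. Tried on this step: 17.6 kcal/mol expected, 15.1 kcal/mol found at ωB97M-V/def2-TZVP: off by 2.5 kcal/mol, outside the allowance.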